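`CC(=O)/[CH:1]=[N+:2](\C)[CH2-:6].FC(F)(F)[CH:3]=[CH2:7]`

An acetyl group sits on C1 of `CC(=O)/[CH:1]=[N+:2](\C)[CH2-:6]`, a methyl group sits on the neighbouring N2, and C6, the other neighbour of N2, is a methylene end with the formal negative charge, while N2 bears the formal positive one. A trifluoromethyl group sits on C3 of `FC(F)(F)[CH:3]=[CH2:7]`, and C7 is the terminal methylene of that alkene. The nitrogen-containing partner is an azomethine ylide: a chain of three atoms, C1, N2 and C6, with a carbon at each end. The alkene offers two carbons, so the chain ends and the alkene carbons can pair up in two ways. The reaction as drawn takes one of them: `CC(=O)/[CH:1]=[N+:2](\C)[CH2-:6].FC(F)(F)[CH:3]=[CH2:7]>>CC(=O)[C@@H:1]1[N:2](C)[CH2:6][C@H:3](C(F)(F)F)[CH2:7]1`. C1 is joined to C7 and C6 is joined to C3, so C1-C7 and C6-C3 are the two new bonds, and C7-C3 and C1-N2 each drop to a single bond. The formal charges on N2 and C6 are gone in the neutral product. The product `CC(=O)[C@H:1]1[CH2:7][C@@H:3](C(F)(F)F)[CH2:6][N:2]1C` is a five-membered ring of four carbons and one nitrogen. In that ring N2 is bonded to C1 and to C6, C3 is bonded to C6 and to C7, and C1 is bonded to C7; C1 bears the acetyl group and C3 the trifluoromethyl group. The methyl group stays on the nitrogen. No hydrogen moves: C1 and C3 each keep one, and C6 and C7 each keep two. C1 and C3 are stereocentres in the product as drawn. The saddle point that links the partners to this product is endo in the calculation, with the acetyl carbonyl group s-cis to the reacting C1-N2 double bond.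

Each number in a solvent rests on single points at the gas-phase geometries, in electronic energy at B3LYP-D3(BJ)/def2-SVP, and is set against the gas phase; the barrier is counted from the complex of the two partners; up to 0.5 kcal/mol counts as about the same. The calculation gives this step a barrier of 3.3 kcal/mol in the gas phase. In the conductor-like model acetonitrile raises the barrier by 0.8 kcal/mol and toluene raises it by 0.4 kcal/mol: the second counts as about the same as in the gas phase. In SMD acetonitrile raises the barrier by 0.5 kcal/mol and toluene raises it by 0.3 kcal/mol: both count as about the same as in the gas phase. For each solvent the two continuum models, the conductor-like one and SMD, give barriers within 0.5 kcal/mol of each other. By charge is meant the IAO charge. The labelled atoms are, as drawn, C1 with the acetyl group, N2 with the methyl group, the methylene end C6, C3 with the trifluoromethyl group and the methylene end C7; C1-C7 and C6-C3 form, and C7-C3 and C1-N2 each drop to a single bond. Signs aside, the labelled atoms bear about as much charge at the transition state as at the reactant end of the path. In every 100 steps computed alike whose labelled atoms bear about as much charge, signs aside, at the transition state, acetonitrile in the conductor-like model lowers the barrier in 51, raises it in 16 and leaves it about the same in 33: this step belongs to the 16 with the higher barrier; in SMD acetonitrile leaves this step's barrier about the same.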